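`CO[C:6](=[O:9])[N-:7][N+:3]#[C:2]c1ccc(C(F)(F)F)cc1>>CO[c:6]1[o:9][c:2](-c2ccc(C(F)(F)F)cc2)[n:3][n:7]1`

`COc1ccc([C:2]#[N+:3][N-:7][C:6](OC)=[O:9])cc1>>COc1ccc(-[c:2]2[o:9][c:6](OC)[n:7][n:3]2)cc1`

The two reactions shown share their class: either one, taken from left to right as drawn, is a ring closure of an N-acyl nitrile imine to a 1,3,4-oxadiazole.

Both the 4-(trifluoromethyl)phenyl member and the 4-methoxyphenyl member are built on one chain of five atoms, C2, N3, N7, C6 and O9 in that sequence, with a methoxy group on C6 and a substituted phenyl ring on C2. On the left-hand side of each reaction that chain is open. C2 is triple-bonded to N3, which carries a formal plus charge; N7 carries a formal minus charge; and C6 and O9 make up a carbonyl group. On the right-hand side stands a neutral five-membered oxadiazole ring. Drawing it takes one new bond, C2-O9, which closes the ring. Written with localised double bonds, the ring has these changes as well: C2-N3 drops from a triple to a double bond, N7-C6 rises to a double bond and C6-O9 drops to a single bond. Both formal charges are gone.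

The one group that changes sits on the phenyl ring: a trifluoromethyl group in the 4-(trifluoromethyl)phenyl member, a methoxy group in the 4-methoxyphenyl member. On both sides of each reaction it stands at the para position of that ring, counted from the carbon bonded to C2. It is on none of the atoms whose bonds change and next to none of them: the phenyl ring lies between it and C2.

Reactants and products keep the structures optimised at B3LYP-D3(BJ)/def2-SVP, at whichever level their energy is computed; a reaction energy is, for both members, the difference between the reactant and the product, each at its lowest located minimum, left-hand side subtracted from right-hand side; lower means further towards the negative; at 1.0 kcal/mol or less apart, two reaction energies are too close to call; neither the kind of energy nor the medium changes: each number is an electronic reaction energy in the gas phase.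

At M06-2X/def2-TZVP, -31.5 kcal/mol is computed as the reaction energy of the 4-(trifluoromethyl)phenyl member, -27.0 kcal/mol as that of the 4-methoxyphenyl member; the difference comes to 4.5 kcal/mol, and the lower value belongs to the 4-(trifluoromethyl)phenyl member.

The reaction energies at ωB97M-V/def2-TZVP are -34.9 kcal/mol (the 4-(trifluoromethyl)phenyl member) and -30.2 kcal/mol (the 4-methoxyphenyl member); the difference comes to 4.7 kcal/mol, and the lower value belongs to the 4-(trifluoromethyl)phenyl member.

The difference, the 4-methoxyphenyl member's reaction energy less the 4-(trifluoromethyl)phenyl member's, is what a formal exchange would cost or give: the 4-methoxyphenyl member's reaction forwards together with the 4-(trifluoromethyl)phenyl member's backwards.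

The shifts from M06-2X/def2-TZVP to ωB97M-V/def2-TZVP are -3.4 kcal/mol (the 4-(trifluoromethyl)phenyl member) and -3.2 kcal/mol (the 4-methoxyphenyl member); the difference between the two changes by 0.2 kcal/mol, from +4.5 kcal/mol to +4.7 kcal/mol.

In this class, where 56 pairs of 53 reactions are counted, the median sizes are 3.4 kcal/mol for the shift of a reaction energy and 0.1 kcal/mol for the change of a difference; in eight pairs out of ten the change stays at 0.3 kcal/mol or less; a lower member is named at M06-2X/def2-TZVP in 33 pairs; at ωB97M-V/def2-TZVP that member stays lower in 33, gives way in none, and the call is too close in none; this pair is part of that count.

For one more pair from the class, the difference at ωB97M-V/def2-TZVP can be put equal to the one at M06-2X/def2-TZVP, a rule that is off by 0.3 kcal/mol or less eight times out of ten; the ranking is kept in 33 of 33 ranked pairs; one reaction energy alone shifts by 3.4 kcal/mol in the median, at least double the 0.1 kcal/mol of a difference; agreement between the two settings is counted; the accuracy of either level is a separate matter.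

Carried over unchanged, this pair's difference would be off by 0.2 kcal/mol, within the 0.3 kcal/mol allowed; the 4-(trifluoromethyl)phenyl member stays the lower member, at M06-2X/def2-TZVP and at ωB97M-V/def2-TZVP.

How often such an estimate holds was counted on some computed cases of the class; for further cases it may hold less often.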